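The reactant `NC(=O)[N:8](N)[CH2:2][CH2:9]O` is a urea whose nitrogen N8 bears three groups: the carbonyl carbon of the urea unit, an amino group, and the methylene carbon C2. C2 carries the hydrogen H2 and is bonded to C9, the methylene carbon that holds the hydroxyl group. On the product side stand two molecules, `[H]/[C-:2]=[N+:8](\N)C(N)=O` and `O[CH3:9]`. Setting the two sides against each other gives the bookkeeping. C2-H2 breaks, C2-C9 breaks, and C9-H2 forms, so that C2 gives up both a hydrogen and a carbon, and these two leave joined to each other as methanol. What remains at C2 is a carbon with one hydrogen and a formal negative charge next to a formally positive N8. The reacting atoms C2, H2 and C9 form a ring of three atoms at the transition state.

The forecaster reasoned that removing two groups from one saturated carbon should cost a great deal of energy. It reasoned that N8 shares its lone pair with the urea carbonyl and should therefore support C2 only in part. The back reaction was expected to need some activation of its own, so the forward barrier should lie above the energy of the products. The forecaster judged that the saddle point should look like the products, so that C2-C9 would be stretched a long distance. H2 was pictured close to C9 while keeping some contact with C2. The forecaster concluded that the cleavage of C2-C9 should be further along than the formation of C9-H2.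

The RGD1 data set gives the saddle point and the energies: electronic energies at B3LYP-D3/TZVP in the gas phase, each side as the set optimised it, each molecule on its own. Ours, on the set's geometries, are the bond orders (Wiberg, IAO basis) and the IAO charges, at B3LYP-D3(BJ)/def2-SVP. The set assigned the saddle point to this reaction with a trained classifier, and it reports no path followed from it at a DFT level.

The optimised saddle point has C9-H2 at 1.41 Å and C2-H2 at 1.21 Å and C2-C9 at 2.35 Å at the transition state. For the breaking carbon-carbon bond, the forecast of 2.20 Å for C2-C9 came out 0.15 Å too short, which counts as a hit. The forecast of 1.25 Å for C9-H2 came out 0.16 Å too short. The position of H2 between its two carbons is also a matter of bond orders: the saddle point shows C2-H2 with a bond order of 0.61 and C9-H2 with a bond order of 0.33. The carbon-carbon contact appears as C2-C9 with a bond order of 0.46, and the neighbouring bond to nitrogen as C2-N8 with a bond order of 1.27. Now the shares of change of the two bonds at C9. The forecast that C2-C9 would be further along than C9-H2 at the transition state holds: C2-C9 is further along than C9-H2 at the transition state; by the shares of their change, 53% for C2-C9 and 34% for C9-H2. Across the whole ring, the three forming and breaking bonds have made 41% of their change in bond order on average, and this is a central transition state. By this measure, the saddle point lies earlier than the product-like one that the forecaster expected.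

How high is the climb? The calculation finds an 84.6 kcal/mol barrier above the reactant. Regarding this height, the blind forecast of 97.0 kcal/mol for the barrier came out 12.4 kcal/mol too high. The two sides compare with a reaction energy of 62.0 kcal/mol. The way back has a reverse barrier of 22.6 kcal/mol above the separate products.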